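Start with what is drawn. The diene `C/[CH:7]=[CH:3]/[CH:1]=[CH2:9]` carries a methyl group on C7, while its other end, C9, is a plain methylene carbon. The alkene `O=[N+]([O-])[CH:4]=[CH2:2]` carries a nitro group on C4, and C2 is its unsubstituted methylene end. Between the two diene ends sit C3 and C1.

The two molecules can join in two senses. In the ortho sense the new bonds are C9-C2 and C7-C4, and the methyl-bearing and nitro-bearing carbons end up as neighbours in a six-membered ring, as in `C[C@@H:7]1[CH:3]=[CH:1][CH2:9][CH2:2][C@H:4]1[N+](=O)[O-]`. In the meta sense the new bonds are C9-C4 and C7-C2, and one ring carbon separates the two substituted positions, as in `C[C@H]1C=CC[C@@H]([N+](=O)[O-])C1`. Each sense comes in an endo and an exo version, which differ in the relative configuration at the two stereocentres of the product. That makes four paths, and in every one the reacting atoms form a ring of six atoms at the transition state.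

From the structures alone, the forecaster reasoned that the methyl group should push electron density toward C9 and that the nitro group should draw it from C2. It reasoned that joining these two carbons would be the good match, so the ortho paths should have smaller barriers than the meta paths. The forecaster thought that the endo arrangement would gain something from the nitro group meeting the diene, but that this gain should count for less than the choice of ortho or meta. The expected order would then run endo ortho, exo ortho, endo meta, exo meta.

Before any energy, the conventions: barriers are counted from the separated molecules; unless something else is named they are given in electronic energy, in the gas phase, at ωB97M-V/def2-TZVP//B3LYP-D3(BJ)/def2-SVP. On the ranking of the four, the blind forecast that the barriers would rise in the order the endo ortho path, the exo ortho path, the endo meta path and the exo meta path holds as far as the calculation tells them apart: in rising order of the barrier in electronic energy above the separated molecules at ωB97M-V/def2-TZVP//B3LYP-D3(BJ)/def2-SVP in the gas phase: the exo ortho path, 13.6 kcal/mol, and the endo ortho path, 14.0 kcal/mol, about the same; the endo meta path, 15.2 kcal/mol, and the exo meta path, 15.6 kcal/mol, about the same.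

Now the geometries, path by path. For reference, bond orders are Wiberg bond orders in the IAO basis and charges are IAO charges, at B3LYP-D3(BJ)/def2-SVP. The optimised saddle point has 2.06 Å for C9-C2 and 2.56 Å for C7-C4 at the transition state of the exo ortho path, and at the transition state of the exo ortho path, C7-C4 is less advanced than C9-C2. Turning to the endo meta path, C7-C2 at the transition state of the endo meta path, 2.15 Å, is shorter than C9-C4, 2.37 Å. The endo ortho structure shows 2.04 Å for C9-C2 and 2.60 Å for C7-C4 at the transition state of the endo ortho path, and here C9-C2 is further along than C7-C4 at the transition state of the endo ortho path. For the fourth path, C7-C2 at the transition state of the exo meta path, 2.14 Å, is shorter than C9-C4, 2.39 Å. In each of the four it is the bond to C2, the methylene end of the nitroalkene, that these distances single out. As to where the saddle points lie along the way, the transition state is early in all four paths.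

What does the spread amount to? Across the four paths the calculation finds a range of 2.0 kcal/mol between the lowest and the highest value of the barrier in electronic energy above the separated molecules at ωB97M-V/def2-TZVP//B3LYP-D3(BJ)/def2-SVP in the gas phase in the series. Changing the sense of addition within the exo pair, the barrier in electronic energy above the separated molecules at ωB97M-V/def2-TZVP//B3LYP-D3(BJ)/def2-SVP in the gas phase of the exo ortho path lies 2.0 kcal/mol below that of the exo meta path. Against the endo version of the meta addition, the barrier in electronic energy above the separated molecules at ωB97M-V/def2-TZVP//B3LYP-D3(BJ)/def2-SVP in the gas phase of the endo meta path lies 1.6 kcal/mol above that of the exo ortho path.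

The product side offers another comparison of the four isomers: in rising order of the reaction energy in electronic energy between the separate, relaxed molecules of the two sides at ωB97M-V/def2-TZVP//B3LYP-D3(BJ)/def2-SVP in the gas phase: the exo ortho path, -50.2 kcal/mol, and the endo meta path, -49.7 kcal/mol, and the endo ortho path, -49.5 kcal/mol, and the exo meta path, -49.2 kcal/mol, about the same.

That leaves the two ortho paths, which make the same two bonds and differ only in endo or exo. In the calculation, the barrier in electronic energy above the separated molecules at ωB97M-V/def2-TZVP//B3LYP-D3(BJ)/def2-SVP in the gas phase of the exo ortho path and that of the endo ortho path lie 0.4 kcal/mol apart, which counts as about the same. For anyone planning around the diastereomers, the exo ortho path and the endo ortho path lie too close to name a winner.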